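In `C/[N:6]=[N+:1](\C)[N-:7]c1ccccc1` three nitrogens form a chain: N6 bears a methyl group, the central N1 bears a methyl group and the formal positive charge, and N7 bears a phenyl ring and the formal negative charge. In `Cl[C:5]#[CH:9]` a triple bond joins C5, which bears the chlorine, to C9, which bears a hydrogen. The two ends of the chain can meet the two ends of the alkyne in two ways, and each way closes a five-membered ring. Path 2 is drawn as `C/[N:6]=[N+:1](\C)[N-:7]c1ccccc1.Cl[C:5]#[CH:9]>>C[N:6]1[N:1](C)[N:7](c2ccccc2)[CH:9]=[C:5]1Cl`: the new bonds are N6-C5 and N7-C9. Its product has the chlorine on the ring carbon bonded to N6. Path 1 is drawn as `C/[N:6]=[N+:1](\C)[N-:7]c1ccccc1.Cl[C:5]#[CH:9]>>C[N:6]1[N:1](C)[N:7](c2ccccc2)[C:5](Cl)=[CH:9]1`: the new bonds are N6-C9 and N7-C5. Its product has the chlorine on the ring carbon bonded to N7, next to the phenyl-bearing nitrogen. On each path N6-N1 drops to a single bond and the triple bond C5-C9 becomes a double bond.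

The forecaster reasoned that N7 would be the more nucleophilic end of the chain. It reasoned that C9 would be the preferred electrophilic site, because bonding there would place the developing negative charge on C5 beside the chlorine. The forecaster thought that attack at C5 would put that charge on the bare terminal carbon. The forecaster argued that N7 should bond to C9. The forecaster judged that path 1 would force the phenyl ring on N7 to twist against the chlorine on C5. It reasoned that path 2 would set the phenyl ring beside the hydrogen on C9 and the chlorine beside the methyl group on N6, a milder contact. The forecaster expected that path 2 would have the lower barrier.

Unless something else is named, an energy here is an electronic energy at ωB97M-V/def2-TZVP on geometries from B3LYP-D3(BJ)/def2-SVP in the gas phase, and a barrier is counted from the separated molecules. The blind forecast that path 2 would have the lower barrier does not hold: the barrier in electronic energy above the separated molecules at ωB97M-V/def2-TZVP//B3LYP-D3(BJ)/def2-SVP in the gas phase on path 1, 15.7 kcal/mol, and that on path 2, 15.2 kcal/mol, are about the same.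

The geometry of the two saddle points comes next; at each of them the reacting atoms form a ring of five atoms. The bond orders are of Wiberg's kind, in the IAO basis, at B3LYP-D3(BJ)/def2-SVP. Path 2 reaches its transition state with lengths of 2.09 Å for N6-C5 and 2.24 Å for N7-C9 at the transition state of path 2. At the transition state of path 2, N6-C5 and N7-C9 are about equally far along. Path 1 has lengths of 2.05 Å for N6-C9 and 2.31 Å for N7-C5 at the transition state of path 1.

Set side by side, the barrier in electronic energy above the separated molecules at ωB97M-V/def2-TZVP//B3LYP-D3(BJ)/def2-SVP in the gas phase of path 2 and that of path 1 lie 0.5 kcal/mol apart, which counts as about the same. Path 2 and path 1 lie too close to name a winner.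

How far have the forming bonds come on each path? The mean share of their change in bond order that the two forming bonds have made at the transition state of path 1, 29%, and that at the transition state of path 2, 30%, are about the same, and the transition state is early in both paths. As for the balance between the two forming bonds, the synchronicity at the transition state of path 1, 0.84, is smaller than that at the transition state of path 2, 0.93.

Turning to the two ring products, the reaction energy in electronic energy between the separate, relaxed molecules of the two sides at ωB97M-V/def2-TZVP//B3LYP-D3(BJ)/def2-SVP in the gas phase on path 2, -63.2 kcal/mol, is lower than that on path 1, -61.5 kcal/mol.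

The barrier in electronic energy above the separated molecules at B3LYP-D3(BJ)/def2-SVP in the gas phase on path 1, 11.7 kcal/mol, and that on path 2, 11.4 kcal/mol, are about the same.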